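At the reactant end of the path there are two partners. One is the amine borane `[BH3-:1][NH3+:8]`, which carries a negative formal charge on B1 and a positive formal charge on N8. The other is `[O:6]=[C:9](C1CCCC1)C(F)(F)F`, whose carbonyl carbon C9 carries a trifluoromethyl group, a ring and a double bond to O6. The ring of that partner holds five carbon atoms. As drawn, the whole step is `[BH3-:1][NH3+:8].FC(F)(F)[C:9](C1CCCC1)=[O:6]>>[BH2:1][NH2:8].FC(F)(F)[C@@H:9](C1CCCC1)[OH:6]`. As drawn, from left to right, this step is a transfer of two hydrogens from an amine borane to a carbonyl group.

H1 is bonded to B1 on the left and to C9 on the right, and H8 is bonded to N8 on the left and to O6 on the right. Two bonds form, H1-C9 and H8-O6, and two break, B1-H1 and H8-N8. C9-O6 drops to a single bond. On the right C9 bears the former H1, O6, the ring and the trifluoromethyl group, and O6 bears the former H8. The bonds to follow along the path are the four at H1 and H8. For following these bonds, charges are IAO charges and bond orders are Wiberg bond orders in the IAO basis. For the energies along the way, barriers are counted from the complex of the two partners; unless something else is named they are given in electronic energy, in the gas phase, at B3LYP-D3(BJ)/def2-SVP.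

Look at H1 and H8: at 25% of the stretch of the path in which the bonds change the electronic energy at B3LYP-D3(BJ)/def2-SVP in the gas phase is 4.1 kcal/mol above the complex of the two partners, with H8-O6 at 1.63 Å (bond order 0.12), H1-C9 at 1.75 Å (0.15), H8-N8 at 1.05 Å (0.77), B1-H1 at 1.26 Å (0.78). Where does the transition state lie on this stretch? The transition state lies at 44% of the stretch of the path in which the bonds change. How far have the bond changes come there? Judged by how far the bond changes have come at the transition state, 34% on average (under 40% early, over 60% late), the transition state is early; the per cent of the stretch says where it lies on the way, which is another measure. The calculation gives a 5.8 kcal/mol barrier in electronic energy above the complex of the two partners at B3LYP-D3(BJ)/def2-SVP in the gas phase. Beside it stands a 9.3 kcal/mol barrier in electronic energy above the complex of the two partners at ωB97M-V/def2-TZVP//B3LYP-D3(BJ)/def2-SVP in the gas phase. The path runs in one stage.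

H8 belongs to two of the bonds named above, H8-O6 and H8-N8. Do these two change together or one after the other? Along the path H8-O6 and H8-N8 change together. H8-O6 is half changed at 52% of the stretch of the path in which the bonds change, and H8-N8 is half changed at 52% of that stretch. H1 likewise belongs to two of them, B1-H1 and H1-C9. How do these two stand at the transition state? B1-H1 and H1-C9 are about equally far along at the transition state. B1-H1 is half changed at 46% of the stretch of the path in which the bonds change, and H1-C9 is half changed at 47% of that stretch. How do B1-H1 and H1-C9 each stand against H8-N8 at the transition state? B1-H1 is further along than H8-N8 at the transition state, and H1-C9 is further along than H8-N8 at the transition state.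

Take the four bonds H8-O6, H1-C9, H8-N8 and B1-H1 once more: at 96% of the stretch of the path in which the bonds change the electronic energy at B3LYP-D3(BJ)/def2-SVP in the gas phase is 15.0 kcal/mol below the complex of the two partners, with H8-O6 at 0.98 Å (bond order 0.79), H1-C9 at 1.11 Å (0.84), H8-N8 at 1.91 Å (0.08), B1-H1 at 1.84 Å (0.08). The point at 96% of that stretch is not the path's end: its energy stands 7.4 kcal/mol above the minimum at the product end of the path. The calculation arrives at a reaction energy in electronic energy between the minima at the two ends of the path at B3LYP-D3(BJ)/def2-SVP in the gas phase that comes to -22.4 kcal/mol.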